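`C[C:7](C)([CH:1]=O)[C:4](C)(C)[NH2:9]`

Four atoms, C1, C7, C4 and N9, make up the ring at the saddle point of this step: `C[C:7](C)([CH:1]=O)[C:4](C)(C)[NH2:9]>>C[C:7](C)=[C:4](C)C.O=[CH:1][NH2:9]`. What does the drawing itself settle? In the reactant `C[C:4](C)([NH2:9])[C:7](C)(C)[CH:1]=O`, C7 carries two methyl groups and the aldehyde carbon C1, C4 carries two methyl groups and the nitrogen N9, and a single bond joins C4 to C7. Reading across the arrow, N9-C1 forms, C7-C1 breaks, C4-N9 breaks, and C4-C7 rises to a double bond. So one bond forms and two break, and the products are `CC(C)=C(C)C` and `NC=O`.

What the drawing leaves open is the energy, and any energy belongs to some level. Where were these structures found? The saddle point and the minima on both sides were optimised at B3LYP-D3(BJ)/def2-SVP; every other level here is a single point on those structures. How high is the barrier at the level of the geometry, what do the other levels give for this saddle point, and by how much does each number differ? Unless something else is named, an energy here is an electronic energy at B3LYP-D3(BJ)/def2-SVP in the gas phase, and a barrier is counted from the minimum at the reactant end of the path.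

The step from the reactant costs a 50.3 kcal/mol barrier in electronic energy above the minimum at the reactant end of the path at B3LYP-D3(BJ)/def2-SVP in the gas phase. And the two ends of the path? They come out with a -4.4 kcal/mol reaction energy in electronic energy between the minima at the two ends of the path at B3LYP-D3(BJ)/def2-SVP in the gas phase.

Next comes M06-2X/def2-TZVP. For the same saddle point, the calculation arrives at a 56.2 kcal/mol barrier in electronic energy above the minimum at the reactant end of the path at M06-2X/def2-TZVP//B3LYP-D3(BJ)/def2-SVP in the gas phase. The ends of the path stand at a 0.0 kcal/mol reaction energy in electronic energy between the minima at the two ends of the path at M06-2X/def2-TZVP//B3LYP-D3(BJ)/def2-SVP in the gas phase. How large is the shift? Set against B3LYP-D3(BJ)/def2-SVP, M06-2X/def2-TZVP//B3LYP-D3(BJ)/def2-SVP raises the barrier, counted from the minimum at the reactant end of the path, by 5.9 kcal/mol, both in electronic energy in the gas phase.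

A third level remains to be asked, ωB97M-V/def2-TZVP. Its single point on the saddle point yields a 55.5 kcal/mol barrier in electronic energy above the minimum at the reactant end of the path at ωB97M-V/def2-TZVP//B3LYP-D3(BJ)/def2-SVP in the gas phase. For the ends of the path, the computed value is a 0.6 kcal/mol reaction energy in electronic energy between the minima at the two ends of the path at ωB97M-V/def2-TZVP//B3LYP-D3(BJ)/def2-SVP in the gas phase. And the shift in this case? Set against B3LYP-D3(BJ)/def2-SVP, ωB97M-V/def2-TZVP//B3LYP-D3(BJ)/def2-SVP raises the barrier, counted from the minimum at the reactant end of the path, by 5.2 kcal/mol, both in electronic energy in the gas phase.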